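I look at the drawing: `CCO[C@H:1]1[CH2:8][C:7](OC)=[N:4]1>>CCO/[CH:1]=[N:4]/[C:7](OC)=[CH2:8]`. Groups next. On the left I see one ring of four atoms: C1, C8, C7 and N4. C1 carries an ethoxy group and one hydrogen. C7 carries a methoxy group. C8 is a methylene, bonded to C1 and to C7. N4 carries no group, and its double bond goes to C7. Both oxygens sit on carbons that are bonded to N4 and to C8. C1 is a stereocentre on the left. On the right the ring is gone. I read an open chain: C1 holds the ethoxy group and a double bond to N4, N4 holds a single bond to C7, and C7 holds the methoxy group and a double bond to C8. C8 is a methylene end there.

The step drawn here, read from left to right, is a four-electron ring opening of a 1-azetine.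

Now I list what changes. C8-C1 breaks. It is the one bond that goes. C8-C7 rises to a double bond. N4-C1 rises to a double bond. C7-N4 drops to a single bond. Every bond of the ring is on my list.

Time to walk the path. What follows is electronic energy at B3LYP-D3(BJ)/def2-SVP in the gas phase wherever nothing else is named, with each barrier counted from the minimum at the reactant end of the path. The bond orders are of Wiberg's kind, in the IAO basis. I fix my eye on C8-C1, the bond that breaks. In the calculation, 1% into the stretch of the path in which the bonds change, the electronic energy at B3LYP-D3(BJ)/def2-SVP in the gas phase stands at 6.9 kcal/mol above the minimum at the reactant end of the path; C8-C1 is 1.67 Å long (bond order 0.89).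

Where does the transition state lie? The transition state lies at 43% of the stretch of the path in which the bonds change. And how far have the bond changes come there? Judged by how far the bond changes have come, the transition state is central. What of C8-C1 itself? C8-C1 reaches half of its change at 43% of the stretch of the path in which the bonds change. How high is the saddle point? The climb comes out as a 21.6 kcal/mol barrier in electronic energy above the minimum at the reactant end of the path at B3LYP-D3(BJ)/def2-SVP in the gas phase. Next to it I put a 25.2 kcal/mol barrier in electronic energy above the minimum at the reactant end of the path at ωB97M-V/def2-TZVP//B3LYP-D3(BJ)/def2-SVP in the gas phase.

In how many stages do the four bonds change? Along the path the bonds change in one stage.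

I turn back to C8-C1. On the computed path, 100% into the stretch of the path in which the bonds change, the electronic energy at B3LYP-D3(BJ)/def2-SVP in the gas phase stands at 5.4 kcal/mol above the minimum at the reactant end of the path; C8-C1 is 2.57 Å long (bond order 0.10). The point at 100% of that stretch is not the path's end: its energy stands 14.5 kcal/mol above the minimum at the product end of the path. The whole step has a reaction energy in electronic energy between the minima at the two ends of the path at B3LYP-D3(BJ)/def2-SVP in the gas phase that comes to -9.1 kcal/mol.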